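`N#C[C:8]#[N+:5][O-:2].COC(=O)C1=CC(=O)[CH:3]=[CH:6]C1=O`

Ring of five reacting atoms at the saddle point: O2, N5 and C8 of the one molecule, C3 and C6 of the other, in `N#C[C:8]#[N+:5][O-:2].COC(=O)C1=CC(=O)[CH:3]=[CH:6]C1=O>>COC(=O)C1=CC(=O)[C@H:3]2[O:2][N:5]=[C:8](C#N)[C@H:6]2C1=O`. On the left, C8 carries the cyano group and is drawn triple-bonded to N5, which bears O2. The partner is a six-membered carbon ring with two ketone groups and an ester group, and its ring double bond C6-C3 has a hydrogen on each end. Two bonds form: C8-C6 and O2-C3. C6-C3 drops to a single bond. C8-N5 is drawn double on the right. The step drawn here, read from left to right, is a 1,3-dipolar cycloaddition of a nitrile oxide to an alkene.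

Note to self on the geometries: the saddle point and the minima on both sides were optimised at B3LYP-D3(BJ)/def2-SVP, and every other level here is a single point on those geometries. How high is this one saddle point at each level? How much energy lies between the two sides? And how far does each level stand from the geometry's own?

Convention for these notes: the level is B3LYP-D3(BJ)/def2-SVP in the gas phase, the energies are given in electronic energy and a barrier is counted from the separated molecules, unless something else is named. Start with the geometry's own level, where the calculation has a barrier of 8.5 kcal/mol in electronic energy above the separated molecules at B3LYP-D3(BJ)/def2-SVP in the gas phase. Swapping the basis set alone gives a barrier of 6.8 kcal/mol in electronic energy above the separated molecules at B3LYP-D3(BJ)/6-31G(d)//B3LYP-D3(BJ)/def2-SVP in the gas phase. A different functional on the basis set of the geometry gives a barrier of 8.5 kcal/mol in electronic energy above the separated molecules at PBE0-D3(BJ)/def2-SVP//B3LYP-D3(BJ)/def2-SVP in the gas phase. The remaining three levels each change functional and basis set. The first of them yields a barrier of 13.3 kcal/mol in electronic energy above the separated molecules at M06-2X/6-311+G(d,p)//B3LYP-D3(BJ)/def2-SVP in the gas phase. Next in my order comes a barrier of 14.6 kcal/mol in electronic energy above the separated molecules at ωB97X-D/def2-TZVP//B3LYP-D3(BJ)/def2-SVP in the gas phase. The last one yields a barrier of 11.8 kcal/mol in electronic energy above the separated molecules at ωB97M-V/def2-TZVP//B3LYP-D3(BJ)/def2-SVP in the gas phase.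

Now the two ends of the step, in the same order of levels. The geometry's own level has a reaction energy of -31.3 kcal/mol in electronic energy between the separate, relaxed molecules of the two sides at B3LYP-D3(BJ)/def2-SVP in the gas phase. The basis-set swap gives a reaction energy of -35.0 kcal/mol in electronic energy between the separate, relaxed molecules of the two sides at B3LYP-D3(BJ)/6-31G(d)//B3LYP-D3(BJ)/def2-SVP in the gas phase. The change of functional on the basis set of the geometry gives a reaction energy of -38.3 kcal/mol in electronic energy between the separate, relaxed molecules of the two sides at PBE0-D3(BJ)/def2-SVP//B3LYP-D3(BJ)/def2-SVP in the gas phase. Of the remaining three, the calculation has a reaction energy of -40.0 kcal/mol in electronic energy between the separate, relaxed molecules of the two sides at M06-2X/6-311+G(d,p)//B3LYP-D3(BJ)/def2-SVP in the gas phase. Then comes a reaction energy of -36.3 kcal/mol in electronic energy between the separate, relaxed molecules of the two sides at ωB97X-D/def2-TZVP//B3LYP-D3(BJ)/def2-SVP in the gas phase. Closing the series stands a reaction energy of -42.0 kcal/mol in electronic energy between the separate, relaxed molecules of the two sides at ωB97M-V/def2-TZVP//B3LYP-D3(BJ)/def2-SVP in the gas phase.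

Back to the saddle point, each barrier now set against the geometry's own level, same order again. For the basis-set swap, going from B3LYP-D3(BJ)/def2-SVP to B3LYP-D3(BJ)/6-31G(d)//B3LYP-D3(BJ)/def2-SVP, in electronic energy in the gas phase, lowers the barrier, counted from the separated molecules, by 1.7 kcal/mol. For the change of functional on the basis set of the geometry, going from B3LYP-D3(BJ)/def2-SVP to PBE0-D3(BJ)/def2-SVP//B3LYP-D3(BJ)/def2-SVP, in electronic energy in the gas phase, moves the barrier, counted from the separated molecules, by 0.0 kcal/mol: the two values count as about the same. Among the remaining three, going from B3LYP-D3(BJ)/def2-SVP to M06-2X/6-311+G(d,p)//B3LYP-D3(BJ)/def2-SVP, in electronic energy in the gas phase, raises the barrier, counted from the separated molecules, by 4.8 kcal/mol. Next, going from B3LYP-D3(BJ)/def2-SVP to ωB97X-D/def2-TZVP//B3LYP-D3(BJ)/def2-SVP, in electronic energy in the gas phase, raises the barrier, counted from the separated molecules, by 6.1 kcal/mol. And for the end of the series, going from B3LYP-D3(BJ)/def2-SVP to ωB97M-V/def2-TZVP//B3LYP-D3(BJ)/def2-SVP, in electronic energy in the gas phase, raises the barrier, counted from the separated molecules, by 3.3 kcal/mol.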